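`C[SiH:6](C)[O:9]/[C:8](C(F)(F)F)=[CH:1]\[C:7](c1ccoc1)=[O:4]`

Start with what hangs on the atoms that matter. Silicon Si6 carries two methyl groups and one hydrogen and is bonded to O9. O9 sits on C8, and C8 also bears the trifluoromethyl group. C8 is double-bonded to C1, C1 is joined to C7, and C7 carries a furan ring and the carbonyl oxygen O4. So the two oxygens stand at the ends of a three-carbon chain, with the trifluoromethyl group at one end and the furan ring at the other.

The change as drawn is `C[SiH:6](C)[O:9]/[C:8](C(F)(F)F)=[CH:1]\[C:7](c1ccoc1)=[O:4]>>C[SiH:6](C)[O:4]/[C:7](c1ccoc1)=[CH:1]\[C:8](C(F)(F)F)=[O:9]`. The step drawn here, read from left to right, is a 1,5-shift of a silyl group between the two oxygens of a silyl enol ether of a 1,3-dicarbonyl compound. Silicon leaves one oxygen and takes up the other: O4-Si6 forms and O9-Si6 breaks. In the drawing, the chain swaps its bonds as well: C7-C1 rises to a double bond, C8-O9 rises to a double bond, O4-C7 drops to a single bond and C1-C8 drops to a single bond.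

A chemist making this compound has a few plain questions. How high is the climb for the silyl group to cross from O9 to O4? Where is that climb counted from? How far does the figure move from one method to another? And where does the step end, measured against its start?

What follows is electronic energy at ωB97M-V/def2-TZVP on geometries from B3LYP-D3(BJ)/def2-SVP in the gas phase wherever nothing else is named, with each barrier counted from the reactant at its lowest located minimum. The silyl group crossing between the oxygens faces a barrier of 8.7 kcal/mol in electronic energy above the reactant at its lowest located minimum at ωB97M-V/def2-TZVP//B3LYP-D3(BJ)/def2-SVP in the gas phase. The path also has a minimum at its reactant end, which is a second place to count from. Counted from there, the same saddle point carries a barrier of 8.9 kcal/mol in electronic energy above the minimum at the reactant end of the path at ωB97M-V/def2-TZVP//B3LYP-D3(BJ)/def2-SVP in the gas phase.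

Now to the choice of method. Keeping the structures of the saddle point and of the minima on both sides as B3LYP-D3(BJ)/def2-SVP gave them, the barrier in electronic energy above the reactant at its lowest located minimum in the gas phase is 8.4 kcal/mol at B3LYP-D3(BJ)/def2-SVP, 8.0 kcal/mol at B3LYP/6-31G(d), 6.8 kcal/mol at PBE0-D3(BJ)/def2-SVP, 9.3 kcal/mol at ωB97X-D/def2-SVP and 8.7 kcal/mol at ωB97M-V/def2-TZVP. Three comparisons with the method behind the geometries come next. To begin, set against B3LYP-D3(BJ)/def2-SVP, B3LYP/6-31G(d)//B3LYP-D3(BJ)/def2-SVP moves the barrier, counted from the reactant at its lowest located minimum, by 0.4 kcal/mol, which counts as about the same, both in electronic energy in the gas phase. Next, set against B3LYP-D3(BJ)/def2-SVP, PBE0-D3(BJ)/def2-SVP//B3LYP-D3(BJ)/def2-SVP lowers the barrier, counted from the reactant at its lowest located minimum, by 1.6 kcal/mol, both in electronic energy in the gas phase. Last, set against B3LYP-D3(BJ)/def2-SVP, ωB97X-D/def2-SVP//B3LYP-D3(BJ)/def2-SVP moves the barrier, counted from the reactant at its lowest located minimum, by 0.9 kcal/mol, which counts as about the same, both in electronic energy in the gas phase.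

That leaves where the step leads. The step ends with a -0.2 kcal/mol reaction energy in electronic energy between the minima at the two ends of the path at B3LYP-D3(BJ)/def2-SVP in the gas phase. The calculation also shows a 0.9 kcal/mol reaction energy in electronic energy between the minima at the two ends of the path at ωB97M-V/def2-TZVP//B3LYP-D3(BJ)/def2-SVP in the gas phase.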